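`C[C:5]([CH3:3])=[CH:9]/[CH:4]=[N:1]/C1CC1>>C[C:5](=[CH2:3])/[CH:9]=[CH:4]\[NH:1]C1CC1`

`C[C:5]([CH3:3])=[CH:9]/[CH:4]=[N:1]/c1ccccc1>>C[C:5](=[CH2:3])/[CH:9]=[CH:4]\[NH:1]c1ccccc1`

As drawn, from left to right, either reaction is a [1,5] sigmatropic shift of hydrogen from a methyl group, cis to the imine carbon and facing the lone pair of nitrogen, to the nitrogen of a 1-azadiene, giving a dienamine.

The single change between the two structures is the group on N1: a cyclopropyl ring in the cyclopropyl member, a phenyl ring in the phenyl member. Each ring is attached to N1 through one of its ring carbons, the cyclopropyl ring being three-membered and the phenyl ring six-membered. Each reactant is a conjugated imine, in which N1 is double-bonded to C4, C4 is joined to C9, and C9 is double-bonded to C5. C5 carries two methyl groups, and the one built on C3 is the group that gives up H3. The same bonds are made and broken in both members: H3-N1 forms and H3-C3 breaks. Along the chain, C3-C5 rises to a double bond, C9-C4 rises to a double bond, C5-C9 drops to a single bond, and C4-N1 drops to a single bond. The changed group therefore stands directly on a reacting atom, the nitrogen that receives H3. Each product is a dienamine: N1 carries the former H3 and the ring group, and C5 carries a methyl group and the methylene end C3.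

Each structure is the one optimised in the gas phase, with the solvent model added by a single-point calculation; electronic energy and the level B3LYP-D3(BJ)/def2-SVP apply to every barrier here; the two barriers have the same kind of zero: the reactant at its lowest located minimum; at 1.0 kcal/mol or less a gap counts as too close to call.

In the gas phase the barrier is 28.6 kcal/mol for the cyclopropyl member and 25.1 kcal/mol for the phenyl member, a gap of 3.5 kcal/mol with the phenyl member as the lower.

In a conductor-like polarizable continuum model of acetonitrile one finds a barrier of 30.0 kcal/mol for the cyclopropyl member and of 25.6 kcal/mol for the phenyl member, a gap of 4.4 kcal/mol with the phenyl member as the lower.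

The cyclopropyl member's barrier moves by +1.4 kcal/mol from the gas phase to the conductor-like model of acetonitrile, the phenyl member's by +0.5 kcal/mol; the gap between the two, counted as the phenyl member's barrier less the cyclopropyl member's, changes from -3.5 kcal/mol to -4.4 kcal/mol, by 0.9 kcal/mol.

Across 163 counted pairs of 135 reactions in this class, barriers move by 0.5 kcal/mol in the median, gaps by 0.4 kcal/mol, each taken without its sign; in eight of ten pairs the gap moves by 1.0 kcal/mol at most; the order that is called in the gas phase, in 91 pairs, stands in the conductor-like model of acetonitrile in 85, is turned round in none and is too close to call in 6; this pair is one of those counted.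

With a further pair of the class in view, the gap in the gas phase carries over to the conductor-like model of acetonitrile as it is, within 1.0 kcal/mol in eight cases of ten; a barrier by itself moves by 0.5 kcal/mol in the median, more than a gap (0.4 kcal/mol) but less than twice as far; none of these numbers says how accurate the continuum model is.

The gap of this pair moves by 0.9 kcal/mol, which lies within the 1.0 kcal/mol that covers eight cases of ten; and the order stands: the lower barrier is the phenyl member's in the gas phase and in the conductor-like model of acetonitrile.

How often such an estimate holds was counted on some computed cases of the class; for further cases it may hold less often.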